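Notes to self on this step: `c12c(nccn2)c(N)nc(NC(c2ccc(cc2)-[c:9]2[n:10][n:7][c:6](C)[n:5][n:3]2)=O)n1.[C@H]12CC[C@H](C1)[CH:11]=[CH:1]2>>c1cc(ccc1[C@@:9]12[N:3]=[N:5][C@:6]([C@@H:1]3[C@H]4CC[C@H](C4)[C@H:11]13)(C)[N:7]=[N:10]2)C(=O)Nc1nc(c2c(n1)nccn2)N`.

C6 carries a methyl group. C9 carries a benzene ring, and that ring bears an amide para to C9. In the substrate, N5 and N7 flank C6, while N3 and N10 flank C9. C1 and C11 are the alkene carbons of the norbornene, each bearing one hydrogen and joined to a bridgehead carbon.

This is a cycloaddition of an alkene to a tetrazine, as far as the bicycle that still holds nitrogen.

Which bonds change? C9-C11 and C6-C1 are the new bonds. C11-C1 falls to a single bond. N7-N10 becomes double, and N3-N5 does the same.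

Now the blind guess. The forecaster had the structures, the changing bonds, the method and the questions, and no number. The forecaster reasoned that the low-lying acceptor orbital of the tetrazine would make the step easy. It reasoned that the pucker of that ring would be the main cost. The forecaster reasoned that any difference between the two forming bonds would have to come from the two ends of the tetrazine. It reasoned that C9 would pyramidalize reluctantly because its aryl conjugation with the ring would be lost. The forecaster concluded that C6 should pyramidalize more readily because it would have only a small methyl group and no conjugation to give up. It expected C6-C1 to be a little shorter than C9-C11 at the saddle.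

How high is the barrier?

The origin of energies and geometries is the neural network potential OrbMol v2. The potential approximates ωB97M-V/def2-TZVPD. A small network taught on similar steps at the potential's target DFT level corrected geometries and energies alike.

On to the geometry. The optimised structure has 2.19 Å for C9-C11 and 2.14 Å for C6-C1 at the transition state. The guess of 2.28 Å for C9-C11 ended up 0.09 Å too long. For the other forming bond, the forecast of 2.21 Å for C6-C1 was 0.07 Å too long.

GFN2-xTB yielded the Wiberg bond orders and the charges. The forming bonds show C9-C11 with a bond order of 0.27 in the transition state and C6-C1 with a bond order of 0.30. The alkene bond has C11-C1 with a bond order of 1.51 as its entry. The nitrogen-nitrogen bonds show N7-N10 with a bond order of 1.51 and N3-N5 with a bond order of 1.56. Around C9 the ring bonds show N10-C9 with a bond order of 1.25 and C9-N3 with a bond order of 1.21. Around C6 they show C6-N7 with a bond order of 1.25 and C6-N5 with a bond order of 1.21.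

Which partner gives electrons? The norbornene has given up electron density at the transition state, and the substrate has taken up electron density at the transition state.

Barriers count from the isolated molecules, as gas-phase electronic energy. The calculation finds a barrier that comes to 8.2 kcal/mol. The blind guess of 7.5 kcal/mol for the barrier lay 0.7 kcal/mol too low. The barrier comes from one initial conformer.

Then the other side of the step. The new bonds show C9-C11 measuring 1.56 Å at the product end of the path and C6-C1 at 1.55 Å in the path's last minimum. The step as a whole carries an energy of reaction of -29.1 kcal/mol, between the isolated, relaxed molecules of the two sides.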